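`[Pd+:4]([c:1]1ncc(OC[C@@H]2CCN2)cc1-c1cnccc1)(<-[P:3](C1CCCCC1)(C1CCCCC1)C1CCCCC1)<-[OH:2][B-:6](O)([c:5]1ccc(cc1)F)O`

The frame survives the step unchanged: C1 stays on Pd4 within the pyridine ring that carries a second pyridine ring and the azetidine ether arm, P3 stays on Pd4, and O2 stays bonded to both Pd4 and B6. The step is `[Pd+:4]([c:1]1ncc(OC[C@@H]2CCN2)cc1-c1cnccc1)(<-[P:3](C1CCCCC1)(C1CCCCC1)C1CCCCC1)<-[OH:2][B-:6](O)([c:5]1ccc(cc1)F)O>>[Pd:4]([c:1]1ncc(cc1-c1cnccc1)OC[C@H]1NCC1)([c:5]1ccc(cc1)F)(<-[OH:2][B:6](O)O)<-[P:3](C1CCCCC1)(C1CCCCC1)C1CCCCC1`.

What happens here is a transmetalation from a bound boronate. In the starting drawing, Pd4 carries C1, P3 and O2 with a positive charge, while B6 carries C5, O2 and two further hydroxyl groups with a negative charge. C5 belongs to a fluorophenyl ring. P3 belongs to tricyclohexylphosphine. C5 leaves B6 for Pd4. The neural network potential OrbMol v2 yielded both energies and geometries.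

The forecaster read palladium as a cationic square-planar centre, with C1 opposite O2 and the phosphine opposite C5, and took the negative charge on the borate as balancing the complex. It judged this arrangement ideally pre-organised: the oxygen bridge held boron near the metal, and the fluoroaryl ring already touched palladium through its pi cloud. It then pictured C5 sliding from boron onto palladium while boron flattened towards a neutral trigonal acid still attached through O2. The collapse of charge separation and the exchange of a weak borate carbon bond for a strong metal-aryl bond led it to expect a clearly downhill step, tempered by C5 ending opposite the strongly donating phosphine and by the weak hold of the boric acid opposite C1. It expected a small barrier, as the contact already existed and the fluorine only slightly weakened the nucleophilicity of the aryl group, with some added crowding from the phosphine and the neighbouring pyridine ring. Given the downhill energy, it placed the saddle point somewhat early, with the forming bond still longer than in the product and the breaking bond only partly stretched.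

The energy comes first. Numbers mean gas-phase electronic energy, measured from the starting minimum. The calculation shows a climb of 12.6 kcal/mol to the saddle point. One starting conformer stands behind the barrier. The step ends 1.0 kcal/mol below its start, which leaves a barrier of 13.6 kcal/mol for the way back. The forecast is now judged against these figures. The guess for the barrier, 9.0 kcal/mol, proved 3.6 kcal/mol too low. The guess for end minus start, -12.0 kcal/mol, came out 11.0 kcal/mol too low. The potential approximates ωB97M-V with def2-TZVPD.

The geometry comes next. C5 already touches Pd4 at the start, though the drawing shows no bond between the two. Pd4-C5 is 2.18 Å in the transition state, against 2.39 Å at the start and 2.04 Å at the end. The guess of 2.17 Å for the forming bond at the transition state turned out 0.01 Å too short. C5-B6 runs from 1.65 Å at the start to 2.01 Å in the transition structure. The forecast of 1.90 Å for the breaking bond at the saddle point turned out 0.11 Å too short. Further readings complete the picture around the metal and boron. At the start the angle C5-Pd4-O2 is 68°, at the transition state 80°, at the end 89°. The total of the angles between the oxygens at B6 goes from 329° at the start to 342° at the saddle and to 360° at the end. Pd4-O2 moves from 2.15 Å at the start to 2.17 Å in the transition structure. Pd4-P3 runs from 2.27 Å through 2.33 Å at the saddle to 2.40 Å. At the transition state the four atoms on Pd4 pair off, C5 across from P3 and O2 across from C1. Only this one step of the cycle was computed.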